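Start with the drawing, `O=S(=O)(c1ccccc1)[N:6]=[N+:7]=[N-:9].CC(=O)O[CH:5]=[CH2:2]>>CC(=O)O[C@@H:5]1[N:6](S(=O)(=O)c2ccccc2)[N:7]=[N:9][CH2:2]1`: N6 of the azide carries the sulfonyl group with its phenyl ring, C5 of the alkene carries the acetoxy oxygen, C2 is a plain methylene end, and N9 is the open terminal nitrogen of the azide. N6-C5 and N9-C2 are the two new bonds, and they close a five-membered ring. C5-C2 drops to a single bond, and so does N6-N7.

The step drawn here, read from left to right, is a 1,3-dipolar cycloaddition of an azide to an alkene.

The forecaster reasoned that the sulfonyl group would pull electron density off the azide. It reasoned that the acetoxy oxygen would push electron density into the double bond, and that C2 would carry the largest share. The forecaster expected this match to ease the climb compared with a plain alkyl azide and a simple alkene. The forecaster assumed the acetoxy group would push less than an alkoxy group. It expected a cost as well, since the azide chain would have to bend out of its linear shape. On the energy of the whole step, the forecaster reasoned that two new single bonds would replace one pi bond of the alkene and one of the azide, so the step should run clearly downhill. It thought that the sulfonyl-bearing nitrogen would add further stabilization once inside the ring.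

Unless something else is named, an energy here is an electronic energy at ωB97M-V/def2-TZVP on geometries from B3LYP-D3(BJ)/def2-SVP in the gas phase, and a barrier is counted from the separated molecules. The saddle point has a barrier in electronic energy above the separated molecules at ωB97M-V/def2-TZVP//B3LYP-D3(BJ)/def2-SVP in the gas phase that comes to 16.9 kcal/mol. The blind forecast of 18.0 kcal/mol for the barrier in electronic energy above the separated molecules at ωB97M-V/def2-TZVP//B3LYP-D3(BJ)/def2-SVP in the gas phase was 1.1 kcal/mol too high, which counts as a hit.

Counting in the zero-point motion brings a barrier in electronic energy with zero-point energy above the separated molecules at ωB97M-V/def2-TZVP//B3LYP-D3(BJ)/def2-SVP in the gas phase that comes to 18.2 kcal/mol. The enthalpy of activation is the heat content of the saddle point minus that of the separated molecules: electronic energy plus the vibrational and thermal terms, with entropy left out. On that scale the saddle point stands at a barrier in enthalpy above the separated molecules at ωB97M-V/def2-TZVP//B3LYP-D3(BJ)/def2-SVP in the gas phase that comes to 17.4 kcal/mol. Going from electronic energy to enthalpy at B3LYP-D3(BJ)/def2-SVP in the gas phase moves the barrier, counted from the separated molecules, by 0.5 kcal/mol, which counts as about the same.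

Free energy comes next, with a barrier in free energy (harmonic, 1 atm) above the separated molecules at ωB97M-V/def2-TZVP//B3LYP-D3(BJ)/def2-SVP in the gas phase that comes to 32.6 kcal/mol. Going from electronic energy to free energy (harmonic, 1 atm) at B3LYP-D3(BJ)/def2-SVP in the gas phase raises the barrier, counted from the separated molecules, by 15.7 kcal/mol. The treatment of the low modes brings a barrier in free energy (low modes after Grimme, 1 atm) above the separated molecules at ωB97M-V/def2-TZVP//B3LYP-D3(BJ)/def2-SVP in the gas phase that comes to 32.9 kcal/mol. A switch of standard state leaves a barrier in free energy (harmonic, 1 M) above the separated molecules at ωB97M-V/def2-TZVP//B3LYP-D3(BJ)/def2-SVP in the gas phase that comes to 30.7 kcal/mol, and the same switch with those low modes leaves a barrier in free energy (low modes after Grimme, 1 M) above the separated molecules at ωB97M-V/def2-TZVP//B3LYP-D3(BJ)/def2-SVP in the gas phase that comes to 31.0 kcal/mol.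

The path ends on a reaction energy in electronic energy between the minima at the two ends of the path at ωB97M-V/def2-TZVP//B3LYP-D3(BJ)/def2-SVP in the gas phase that comes to -24.2 kcal/mol. The calculation also has a reaction energy in electronic energy between the minima at the two ends of the path at B3LYP-D3(BJ)/def2-SVP in the gas phase that comes to -19.6 kcal/mol. The step delivers a reaction energy in electronic energy between the separate, relaxed molecules of the two sides at ωB97M-V/def2-TZVP//B3LYP-D3(BJ)/def2-SVP in the gas phase that comes to -31.7 kcal/mol. The blind forecast of -30.0 kcal/mol for the reaction energy in electronic energy between the separate, relaxed molecules of the two sides at ωB97M-V/def2-TZVP//B3LYP-D3(BJ)/def2-SVP in the gas phase was 1.7 kcal/mol too high, which counts as a hit.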